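Read this step with me from left to right: `CO[c:5]1[cH:1][cH:2]oc(=O)[cH:6]1.C[C:3]#[C:9]Br>>CO[C:5]1=[CH:1][C@H:2]2OC(=O)[C@@H:6]1[C:3](C)=[C:9]2Br`.

The forecaster thought that the ring would act as a four-carbon diene, with C2 and C6 as its ends. The step drawn here, read from left to right, is a Diels-Alder reaction of a 2-pyrone with an alkyne. Partner A is `CO[c:5]1[cH:1][cH:2]oc(=O)[cH:6]1`, which bears C1, C2, C5 and C6, and partner B is `C[C:3]#[C:9]Br`, which bears C3 and C9. Now go through the drawing with me. Partner A carries a methoxy group on C5, and partner B carries a methyl group on C3 and a bromine on C9. Two bonds form, C6-C3 and C2-C9. In the product, C5-C1 and C3-C9 stand as double bonds.

What should the methoxy group do? The forecaster reasoned that it would push electron density onto the neighbouring C6, so that C6 would be the more nucleophilic end of the diene. And what about partner B? The forecaster argued that the bromine on C9 would be a pi donor, and that C3 would carry the larger acceptor coefficient. What would you do with that pairing of C6 and C3? The forecaster concluded that C6-C3 would be the shorter, more developed contact, and that C2-C9 would be the longer one.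

How high should the barrier be? The forecaster reasoned that the ring would have to give up its delocalization, and that an alkyne with no strong acceptor would be a weak partner. It also expected the methoxy group to bring the barrier down somewhat. The forecaster judged these effects against each other and named one figure. And the look of the transition state? The forecaster reasoned that bond formation would be only partway on each side, and that the transition state would be central.

Now open the calculation, and begin with the geometry. The saddle point has a single imaginary frequency of 462i cm-1, and the path has a single stage. Take the contact at C6. The optimised structure has a C6-C3 distance of 2.38 Å at the transition state, and the forecast of 2.15 Å for C6-C3 came out 0.23 Å too short. Now go to the other end of the diene. Here the structure has a C2-C9 distance of 2.17 Å, and the forecast of 2.40 Å for C2-C9 came out 0.23 Å too long. What do the finished bonds look like? The calculation has a C6-C3 distance of 1.54 Å at the product end of the path and a C2-C9 distance of 1.52 Å.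

Next comes the question of cost, and you need the convention for it: energies are given in electronic energy at ωB97M-V/def2-TZVP//B3LYP-D3(BJ)/def2-SVP in the gas phase, unless something else is named, and a barrier is counted from the separated molecules. Which orbital pair stands closest in energy? The gap from the HOMO of partner A to the LUMO of partner B at B3LYP-D3(BJ)/def2-SVP, 6.7 eV, is larger than the gap from the HOMO of partner B to the LUMO of partner A at B3LYP-D3(BJ)/def2-SVP, 5.4 eV. Each partner has to change shape on the way to the saddle point, and you can ask what that costs. In the split of the energy, the 20.9 kcal/mol of electronic energy to distort partner A, the 16.8 kcal/mol of electronic energy to distort partner B and the electronic interaction energy of -15.6 kcal/mol between them add up to the barrier of 22.1 kcal/mol in electronic energy above the separated molecules at B3LYP-D3(BJ)/def2-SVP in the gas phase. For the barrier itself, the calculation arrives at a barrier of 26.9 kcal/mol in electronic energy above the separated molecules at ωB97M-V/def2-TZVP//B3LYP-D3(BJ)/def2-SVP in the gas phase. The blind forecast of 27.0 kcal/mol for the barrier in electronic energy above the separated molecules at ωB97M-V/def2-TZVP//B3LYP-D3(BJ)/def2-SVP in the gas phase came out 0.1 kcal/mol too high, which counts as a hit. Over the whole step, the calculation has a -41.8 kcal/mol reaction energy in electronic energy between the separate, relaxed molecules of the two sides at ωB97M-V/def2-TZVP//B3LYP-D3(BJ)/def2-SVP in the gas phase.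

Turn now to the bonds themselves, and note the terms: by bond order is meant the Wiberg bond order in the IAO basis, by charge the IAO charge, at B3LYP-D3(BJ)/def2-SVP. What do the two new contacts look like? The saddle point has a C6-C3 bond order of 0.26 at the transition state and a C2-C9 bond order of 0.35. What about the ring of partner A? There the calculation has a C5-C1 bond order of 1.35, a C6-C5 bond order of 1.33 and a C1-C2 bond order of 1.37. The alkyne of partner B has a C3-C9 bond order of 2.38. And the charge between the partners? Partner A has given up 0.05 e of charge at the transition state, and partner B has taken up 0.05 e of charge at the transition state. How far have the new bonds come? C6-C3 stands at 27% of its change in bond order at the transition state, and C2-C9 stands at 35% of its change in bond order. The two forming bonds have made 31% of their change in bond order on average, and the calculation reports a synchronicity of 0.87 at the transition state.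

What, then, is the look of this transition state? The blind forecast that the transition state would be central does not hold: the saddle point is early.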